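`CC[B:3](CC)[CH2:2][C:9](c1cccnc1)=[O:7]`

Two ethyl groups sit on the boron atom B3 and a pyridine ring sits on the carbonyl carbon C9 in the step drawn as `CC[B:3](CC)[CH2:2][C:9](c1cccnc1)=[O:7]>>CC[B:3](CC)[O:7][C:9](c1cccnc1)=[CH2:2]`. As drawn, from left to right, this step is a 1,3-shift of boron from carbon to oxygen in an alpha-boryl ketone. The reactant, `CC[B:3](CC)[CH2:2][C:9](=[O:7])c1cccnc1`, is a ketone: C9 is double-bonded to O7 and joined on one side to the ring, on the other to the methylene carbon C2. C2 bears two hydrogens and links C9 to B3. The ring nitrogen stands meta to the ring carbon that bears C9. Both molecules are drawn neutral, with no formal charge on any atom. B3 is bound to three carbon atoms in the reactant, and in the product to two carbon atoms and one oxygen atom. That product, `[CH2:2]=[C:9]([O:7][B:3](CC)CC)c1cccnc1`, is a boron enolate: O7 links C9 to B3, C9 bears O7, C2 and the ring, and C2 is a terminal methylene end. The new bond on the product side is B3-O7, and B3-C2 is gone. C9-O7 drops to a single bond, and C2-C9 rises to a double bond. All energies are electronic energies in the gas phase; the geometries come from B3LYP-D3(BJ)/def2-SVP and stay the same at both levels; by reaction energy is meant the difference between the reactant and the product, each at its lowest located minimum. The reaction energy of this step is -17.9 kcal/mol at M06-2X/def2-TZVP, -15.2 kcal/mol at ωB97M-V/def2-TZVP, a shift of +2.7 kcal/mol. In this class, with 88 steps counted, the same change of level shifts the reaction energy by +3.2 kcal/mol in the median, by +2.5 kcal/mol to +3.7 kcal/mol in eight of ten; this step is among those counted and lies inside that span. On a further step of the class, add 3.2 kcal/mol to its reaction energy at M06-2X/def2-TZVP to estimate the one at ωB97M-V/def2-TZVP, give or take 0.7 kcal/mol, as far as that span reaches from the median; that margin is on the change of level alone. Applied to this step, the rule turns -17.9 kcal/mol into -14.7 kcal/mol (plus 3.2 kcal/mol), where ωB97M-V/def2-TZVP gives -15.2 kcal/mol; the difference, 0.5 kcal/mol, is inside the margin; taken over unchanged, the value at M06-2X/def2-TZVP would lie 2.7 kcal/mol from the one at ωB97M-V/def2-TZVP.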